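Student: In `COC(=O)c1ccc([C@H:1]2[CH:7]=[CH:6][CH2:3]2)cc1>>COC(=O)c1ccc(/[CH:1]=[CH:7]\[CH:6]=[CH2:3])cc1`, which bonds change, and how high is the barrier of this step?

Tutor: The bond that has to break is C1-C3, and no bond has to form between atoms that start out unbonded; C1-C7, C6-C3 and C7-C6 stay in place and change their order. The step drawn here, read from left to right, is an electrocyclic ring opening of a cyclobutene.

Start with the reactant. It is a methyl benzoate whose benzene ring carries, opposite the ester group, a four-membered carbon ring. Going round that ring you meet C1, C7, C6 and C3. C1 is the saturated ring carbon that bears the benzene ring and one hydrogen, and it is the one stereocentre of the molecule, drawn with a single configuration. C7 and C6 each bear one hydrogen and share the double bond of the ring. C3 is a methylene carbon that links C6 to C1. The ester group and the benzene ring keep all their bonds, and no hydrogen changes its carbon.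

C1-C3 breaks, and the four-membered ring is lost. C1-C7 rises to a double bond, C6-C3 rises to a double bond, and C7-C6 drops to a single bond. The product is an open-chain diene: C1 is now an alkene carbon and no stereocentre, C3 is a terminal methylene, and as drawn the benzene ring on C1 and the carbon C6 on C7 stand cis across C1-C7.

The geometries come from B3LYP-D3(BJ)/def2-SVP; the barriers, electronic energies in the gas phase, count from the reactant at its lowest located minimum. Between B3LYP-D3(BJ)/def2-SVP and ωB97M-V/def2-TZVP this step's barrier moves by +4.3 kcal/mol: from 34.8 kcal/mol to 39.1 kcal/mol. The 208 steps of its class computed alike show +3.4 kcal/mol in the median for that change, eight of ten between +1.7 kcal/mol and +4.7 kcal/mol: this step lies inside that span. What to allow for on a next step of this class computed alike: 1.7 kcal/mol around the barrier at B3LYP-D3(BJ)/def2-SVP with the class's median added, as in eight of ten or more of these steps. Tried on this step: 38.2 kcal/mol expected, 39.1 kcal/mol found at ωB97M-V/def2-TZVP: off by 0.9 kcal/mol, inside the allowance.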